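Rings first. `[C:7](=[O:4])([N:2]([CH:3](C)C)[CH:1]([CH3:5])C)[c:6]1ccc(NC(NC(=O)c2c(cccc2F)F)=O)cc1`, case A, has a pair of benzene rings joined by a chain of carbonyl and amine units, an acyl urea. The far ring carries fluorine on both positions flanking its carbonyl. On the near ring the urea nitrogen sits opposite C6, and C6 holds the amide carbon C7. C7 carries O4 and N2, and N2 carries C1 and C3, each the central carbon of an isopropyl group.

`[CH2:11](C)[N:12]([C:8](=[O:9])CCCN)[C@@H:10]1C[C@@H](C)S(c2sc(cc21)S(=O)(N)=O)(=O)=O`, case B, is built on a thiophene fused to a saturated sulfur ring. The ring sulfur is a sulfone, a methyl group sits on the carbon next to it, and the thiophene bears a sulfonamide. C10 is the ring carbon attached to the thiophene, and it holds N12. N12 also carries an ethyl group through C11, along with C8, which bears O9 and an aminopropyl chain.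

Each shows a turn about the bond from carbon to nitrogen in a tertiary amide. At both axes a carbonyl carbon meets a nitrogen holding a pair of carbon groups. The differences sit at the ends: C7 bears a benzene ring where C8 bears an open chain, and N2 has isopropyl groups on both arms where N12 has an ethyl group and a ring carbon.

The source of both geometries and energies is OrbMol v2 (a neural network potential). My habit with a pair like this is to use the carbonyl oxygen as the landmark and ask which nitrogen arm stands beside it.

Energies are gas-phase electronic energy, measured from the starting form. The climb runs over a 13.3 kcal/mol barrier for case A. Each barrier comes from one starting conformer only. The step of case A ends 3.1 kcal/mol above its start, and that leaves 10.2 kcal/mol for the reverse step of case A. At the outset C1 of case A stands on the side of O4, and at the finish C3 does. C1 and C3 of case A are alike in the drawing, so any gap between the ends comes from the shape of the rest.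

Now the torsions from the landmark oxygen. The torsion O4-C7-N2-C1 of case A is about 5° at the outset, 69° at the top and about 150° at the finish. The dihedral angle O4-C7-N2-C3 of case A is about -165° at the outset, -70° at the top and about -5° at the finish. At the top both groups on N2 of case A lean toward O4, one on each face of the carbonyl plane.

Then the bonds at the axis and the geometry at nitrogen. At the top C7-N2 of case A comes to 1.43 Å; it is 1.36 Å at the outset and 1.37 Å at the finish. C7-O4 of case A moves from 1.22 Å through 1.21 Å at the top to 1.22 Å. The total of the bond angles around N2 of case A is 359° at the outset, about 345° at the top and 356° at the finish.

Last, the neighbouring bonds. The torsion angle C5-C1-N2-C7 of case A is about 65° at the outset, 81° at the top and about 100° at the finish. A turn about C1-N2 of case A comes with the motion, and C7-C6 of case A turns as well on the way.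

OrbMol v2 imitates ωB97M-V in def2-TZVPD.

Next comes a saddle point 18.6 kcal/mol above the start for case B. The end of case B lies at 0.6 kcal/mol against the start, which counts as level. At the outset C11 of case B stands on the side of O9, and at the finish C10 does. At the outset C8-N12 of case B is 1.36 Å, at the top 1.44 Å, at the finish 1.37 Å. C11-N12 of case B turns as well on the way, and N12-C10 of case B turns as well on the way.

One way over the top was computed per molecule, and more may exist. Which axis asks for the taller climb? Case A passes over a barrier 5.3 kcal/mol lower than that of case B. Set the urea chain of the first drawing beside the fused sulfone of the second when reading that gap. The molecules differ in more than the groups beside the axis.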